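I begin with the drawing and read it from the amine end. `[Pd+:1]<-1(<-[P:5](c2ccccc2)(c2ccccc2)CCC[P:6]1(c1ccccc1)c1ccccc1)[CH2:2][CH2:3]c1c(N)cc(c(-c2occ(CN(CC)CC)n2)c1)OC>>[PdH+:1]<-1<-2(<-[P:6](CCC[P:5]1(c1ccccc1)c1ccccc1)(c1ccccc1)c1ccccc1)<-[CH:3](=[CH2:2]2)c1cc(-c2nc(CN(CC)CC)co2)c(cc1N)OC` At the far end I find a diethylamino nitrogen. A methylene carbon ties that nitrogen to an oxazole ring. The oxazole joins a benzene ring through the carbon between its oxygen and its nitrogen. I walk around the benzene ring. The next carbon carries a methoxy group, then comes a ring hydrogen, then a carbon with an amino group, and then the carbon that carries C3. C3 holds H3 and one other hydrogen. C2 follows as a methylene carbon, and C2 bonds to Pd1. My walk ends at the metal. Phenyl rings sit on P5 and on P6, and a chain of methylene carbons links those atoms into a ring with Pd1.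

Structures and energies were produced by OrbMol v2, a neural network potential. The ligands of Pd1 at the start include bis(diphenylphosphino)propane. The complex bears one positive charge, and no counterion was included. As drawn, the step is a beta-hydride elimination at cationic palladium. Which atoms move? In the drawing Pd1-H3 forms while C3-H3 breaks; C3 joins Pd1 as part of the bound alkene. I see a gap in the drawing, and I ask where H3 sits before the step begins. At the start H3 and C3 are held by Pd1 in an agostic contact that is not drawn. What stands opposite what on the metal? At the start C2 stands across Pd1 from P5, at the end the former H3 from P6, and no rearranged form was calculated.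

Now I follow the atoms through the three points. How far does H3 leave C3? C3-H3 runs from 1.18 Å in the starting form to 1.67 Å at the top of the barrier. How far has it settled on the metal? Pd1-H3 is 1.60 Å at the top of the barrier and 1.57 Å in the final form. Does C3 stay with Pd1 on the way? In the starting form Pd1-C3 is 2.33 Å, at the top of the barrier 2.28 Å. And what does C2 do? In the starting form Pd1-C2 is 2.03 Å, at the top of the barrier 2.14 Å, in the final form 2.32 Å. What happens between the two carbons? C2-C3 is 1.50 Å in the starting form, 1.41 Å at the top of the barrier and 1.37 Å in the final form. I turn to the phosphorus atoms next. Pd1-P6 moves from 2.24 Å in the starting form to 2.33 Å at the top of the barrier and to 2.37 Å in the final form. Pd1-P5 comes to 2.30 Å at the top of the barrier, against 2.35 Å in the starting form and 2.24 Å in the final form. I check one angle as well. The angle C2-Pd1-P6 is 94° in the starting form, 95° at the top of the barrier and 89° in the final form.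

OrbMol v2 approximates ωB97M-V/def2-TZVPD, and a small network taught at that level on similar steps corrected the electronic energies. With the shape in hand, I turn to the energies. The measure is gas-phase electronic energy, from the first minimum, where nothing else is named. I read a climb of 3.9 kcal/mol in electronic energy to the saddle point, and I note 3.5 kcal/mol as the free energy of activation at 298 K and one atmosphere (low modes treated after Grimme). A single initial conformer stands behind the barrier. The end lies at -0.5 kcal/mol in electronic energy against the start, which counts as level. The correction enters the electronic energy only, and the thermal terms are the potential's own. In free energy at 298 K the end lies at -0.2 kcal/mol against the start. Zero-point energy is not part of the electronic energies, and a hydrogen moves in this step. The other steps of the cycle were not computed.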